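Notes to self, for later. Start with what hangs on the reacting atoms in `COC(=O)[CH:2]=[N+:1]=[N-:8].C[N:9]=[CH2:3]>>COC(=O)[C@@H:2]1[N:1]=[N:8][N:9](C)[CH2:3]1`. On the diazo side, `COC(=O)[CH:2]=[N+:1]=[N-:8]`, C2 carries one hydrogen and the methyl ester group, and the carbonyl carbon of that ester is bonded straight to C2. C2 is also bonded to N1, the central nitrogen with the formal plus charge, and N1 is bonded to N8, the terminal nitrogen with the formal minus charge. On the imine side, `C[N:9]=[CH2:3]`, C3 is a methylene end with two hydrogens, and N9 bears a methyl group. The step drawn here, read from left to right, is a 1,3-dipolar cycloaddition of a diazo compound to an imine.

Now the bonds, atom by atom. The carbon of the diazo compound, C2, meets the carbon of the imine, C3, and C2-C3 is a new bond. The terminal nitrogen N8 meets the imine nitrogen N9, and N8-N9 is a new bond. So two bonds form, and nothing breaks as drawn. Among the bonds present in the reactants, C2-N1 drops to a single bond and C3-N9 drops to a single bond. N1-N8 is drawn double on both sides of the arrow. The formal charges on N1 and N8 are gone in the drawn product, `COC(=O)[C@@H:2]1[N:1]=[N:8][N:9](C)[CH2:3]1`.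

Walk round that product to check the connections: C2 to N1, N1 to N8, N8 to N9, N9 to C3, C3 back to C2. That makes a five-membered ring. C2 now holds its hydrogen, the ester group, N1 and C3, and it is drawn with a defined configuration. C3 is a ring methylene standing between the ester-bearing C2 and the methyl-bearing N9. N9 holds the methyl group, N8 and C3, all through single bonds. At the saddle point the reacting atoms form a ring of five atoms, and the ester carbonyl group is s-trans to the reacting C2-N1 double bond.

Energies are electronic, at B3LYP-D3(BJ)/def2-SVP in the gas phase, counted from the complex of the two partners; how far a bond has come means the share made of its change in Wiberg bond order between the path's two ends. This step's barrier is 24.5 kcal/mol and its reaction energy -15.4 kcal/mol. The saddle point has C2-C3 at 2.07 Å (bond order 0.46) and N8-N9 at 2.10 Å (bond order 0.36). There the two forming bonds have come 38% of their way on the mean; in its class, 53 steps computed alike, the median is 37% and eight of ten lie between 33% and 41%: this step lies inside that span. Of these steps the half with a reaction energy of -14.6 kcal/mol or under has its saddle points at a median of 34%, the other half at 40%: in this class the bonds have come less far at the saddle points of the more downhill steps; this step is of the more downhill half. Three classes, computed alike and ordered by their median reaction energies, each with that median and, behind it, the median of how far the bonds have come at its saddle points: 342 steps of the kind an intramolecular Diels-Alder reaction: -36.4 kcal/mol, 35%; this step's own class, 53 steps: -14.6 kcal/mol, 37%; 81 steps of the kind a four-centre beta-elimination of a 2-substituted ethylsilane: -6.6 kcal/mol, 54%. Over the steps of this step's class the bond in C2-C3's place is the further along at the saddle point in 60 of every 100, the one in N8-N9's place in 0; in 40 the two are level or no call can be made; for this step no call can be made. Within 4 points of the median of this step's class: there lie eight of ten or more of its steps, and so much a next step of the class has to allow for; less far the more downhill that next step is.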